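For the step `C[C:3](=O)[NH:1]O[C:8](N)=[O:9]>>C[C:3](=O)[O:9][C@:8]1(N)O[NH:1]1`, which bonds change, how high is the barrier, and what is to be allowed for on a next step of its class?

The bonds to make and break are these: N1-C8 forms, C3-O9 forms, N1-C3 breaks, and C8-O9 drops to a single bond. By its class are meant the steps of two public data sets, computed anew, that share its pattern of bonds formed, broken and changed in order between the same elements.

The step starts from one molecule and ends in one molecule, an isomer of it. In the reactant, a chain of N1 and an unlabelled oxygen atom links two carbonyl carbons, C3 and C8. N1 bears one hydrogen atom, C3 and that oxygen atom. C3 is the carbon of an acetyl group: it bears a methyl group and a doubly bonded oxygen atom, and neither of these takes part in the change. C8 bears an amino group, the doubly bonded O9 and the oxygen atom of the chain. The acetyl group passes from N1 to O9, and N1 binds to C8, the carbon that O9 stays on. At the saddle point the reacting atoms N1, C3, O9 and C8 form a ring of four atoms.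

The product `C[C:3](=O)[O:9][C@@:8]1(N)[NH:1]O1` is new in two places. A three-membered ring of C8, N1 and the former chain oxygen now stands, and O9 bridges C8 and C3 as the single-bonded oxygen of an acetate ester group. C8 now bears four different neighbours, the amino group, O9, N1 and the ring oxygen, and the drawing gives this centre one configuration.

Gas phase, electronic energies, barriers from the minimum at the reactant end of the path; the geometries come from B3LYP-D3(BJ)/def2-SVP. At M06-2X/def2-TZVP this step's barrier is 73.4 kcal/mol, at ωB97M-V/def2-TZVP 72.2 kcal/mol: a move by -1.2 kcal/mol. Of its class 96 steps are computed alike: for them that move has a median of -0.6 kcal/mol, and eight of ten lie between -2.4 kcal/mol and +0.5 kcal/mol: this step lies inside that span. What to allow for on a next step of this class computed alike: 1.8 kcal/mol around the barrier at M06-2X/def2-TZVP with the class's median added, as in eight of ten or more of these steps. For this step too the sum came within the allowance: 72.8 kcal/mol, 0.6 kcal/mol from its barrier at ωB97M-V/def2-TZVP; taken as it is, the barrier at M06-2X/def2-TZVP misses that at ωB97M-V/def2-TZVP by 1.2 kcal/mol; this step is one of the 96 steps counted.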